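`Brc1ccc([C:6](CSCc2ccccc2)=[O:5])cc1.[RuH2:3]<-1<-2(<-[P](C(C)C)(CC[NH:4]2CC[P]1(C(C)C)C(C)C)C(C)C)<-[C-]#[O+]`

Two hydrogens, H3 and an unlabelled partner, sit directly on ruthenium, Ru3, in this step: `Brc1ccc([C:6](CSCc2ccccc2)=[O:5])cc1.[RuH2:3]<-1<-2(<-[P](C(C)C)(CC[NH:4]2CC[P]1(C(C)C)C(C)C)C(C)C)<-[C-]#[O+]>>Brc1ccc([C@@H:6](CSCc2ccccc2)[O-:5])cc1.[RuH+:3]<-1<-2(<-[C-]#[O+])<-[P](C(C)C)(CC[NH:4]2CC[P]1(C(C)C)C(C)C)C(C)C`. In the starting complex Ru3 bears carbon monoxide and an amine pincer with two diisopropylphosphino arms. The pincer nitrogen, N4, bears H4 and is bonded to Ru3 as the central donor between the phosphino arms. The change drawn is a hydride transfer from ruthenium to a carbonyl carbon, which gives an ion pair. The partner molecule is a ketone whose carbonyl carbon, C6, bears O5, a bromophenyl ring and a methylene group that leads on to a benzyl thioether. Behind the structures and energies stands OrbMol v2, which is a neural network potential. At the start the two molecules form a single complex. As drawn, C6-H3 forms, and Ru3-H3 breaks. In the drawing of the end, C6 is a stereocentre bearing the former H3, O5 carries a negative charge, and Ru3 keeps its unnamed hydrogen, the carbon monoxide and the pincer. The oxygen O5 is bonded only to C6 on both sides of the step, and the bromine, the sulfur and both aromatic rings stay as drawn.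

The drawing leaves several matters open. How far has H3 travelled between Ru3 and C6 in the transition state? Does H4 take part along the way? Does H3 part from Ru3 entirely in the second minimum? What does the transfer cost in energy? The three points are taken in turn. Bond lengths at the start and the end are left out, as too few were checked. C6-H3 is 1.63 Å at the saddle point, and Ru3-H3 reads 1.78 Å at the saddle. At the transition state O5···H4 stands at 1.80 Å, while N4-H4 is 1.03 Å in the transition structure. O5-C6 is 1.26 Å at the transition state, and Ru3-N4 reads 2.18 Å at the saddle. The angle Ru3-H3-C6 is 144° at the saddle point, and the angle N4-H4-O5 is 161° at the transition state. The step ends at an ion pair, in which O5 is held by H4 on N4. The drawing omits it, but at the end H3 is still held by Ru3 as well.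

The energy profile comes last. OrbMol v2 imitates ωB97M-V/def2-TZVPD; a small network taught at that level on similar steps corrected its electronic energies. Zero-point energy is left out of the electronic energies, while a hydrogen moves in this step. Barriers count from the starting minimum, as gas-phase electronic energy. The step requires a climb of 6.0 kcal/mol to the saddle point. The start is one located arrangement of the partners, in one conformer, which need not be the lowest. The end lies 1.7 kcal/mol above the start.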